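Which bonds change when this diene meets nitrosomethane, and what barrier does the step carry? In the diene `[CH2:6]=[CH:8][C:9](=[CH2:2])OC` a methoxy group sits on the inner carbon C9, next to the methylene end C2; the other inner carbon, C8, bears one hydrogen and joins the methylene end C6. In nitrosomethane, `C[N:5]=[O:3]`, a methyl group sits on N5, and O3, doubly bonded to N5, bears no further group. As drawn, the reaction is `CO[C:9]([CH:8]=[CH2:6])=[CH2:2].C[N:5]=[O:3]>>CO[C:9]1=[CH:8][CH2:6][N:5](C)[O:3][CH2:2]1`. As drawn, from left to right, this step is a hetero-Diels-Alder reaction of a diene with a heterodienophile. C6-N5 forms, and C2-O3 forms. C8-C9 rises to a double bond; C6-C8 drops to a single bond, C9-C2 drops to a single bond, and N5-O3 drops to a single bond. The new six-membered ring of `CO[C:9]1=[CH:8][CH2:6][N:5](C)[O:3][CH2:2]1` contains N5 and O3 as neighbours; N5 now bears three single bonds, and O3 two. In this class two molecules meet at the saddle point; level, geometries and harmonic frequencies: B3LYP-D3(BJ)/def2-SVP, gas phase; both barriers count from the separated molecules. The path computed for this step runs through the exo saddle point, though the endo one is lower in energy. The zero-point energy is the vibrational energy left at absolute zero; the saddle point's share less the starting point's is added to the electronic barrier. The electronic barrier of this step, 13.4 kcal/mol, becomes 15.3 kcal/mol with zero-point energy: the correction amounts to +1.9 kcal/mol. Four in five of 630 counted steps of the class show a correction from +1.4 kcal/mol to +2.5 kcal/mol, median +2.0 kcal/mol; this step's correction lies inside that range. An estimate for a further step of the class: its electronic barrier and 2.0 kcal/mol on top, give or take 0.6 kcal/mol; at least four counted steps in five bear that out. Applied here the rule yields 15.4 kcal/mol, the calculation 15.3 kcal/mol; that leaves 0.1 kcal/mol, which is inside the margin. B3LYP-D3(BJ)/def2-SVP puts this step's electronic barrier too low: on the same geometries ωB97M-V/def2-TZVP gives 24.3 kcal/mol.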